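Start with what is drawn. The reactant `C[C:1](=[N+:7]=[NH:3])[NH:8][O-:2]` is an open chain built around C1. That carbon carries a methyl group, a double bond to the positively charged N7, and a single bond to N8. N7 is in turn double-bonded to the terminal N3, which bears one hydrogen. N8 also bears one hydrogen and is bonded to O2, an oxygen with a formal negative charge. So the chain runs N3, N7, C1, N8, O2, with a cationic nitrogen inside it and an anionic oxygen at one end.

The product `C[C:1]1=[N:7][NH:3][O:2][NH:8]1` is a five-membered ring made of those same five atoms, and neither formal charge remains. The methyl group is still on C1, and both nitrogen-bound hydrogens stay where they were. The only connection that is new is N3-O2, which forms and closes the ring. Inside the chain, N3-N7 drops to a single bond as drawn. The bonds C1-N7 and N8-C1 are drawn alike on both sides of the arrow, and I leave them aside.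

That leaves a few plain questions. How high is the climb to the ring? Where along the path does the transition state lie? How long is N3-O2 at points on either side of the top, and how much bond is there? Does the ring closure pass through anything on the way?

Two conventions come ahead of any number. For energies, unless something else is named, an energy here is an electronic energy at B3LYP-D3(BJ)/def2-SVP in the gas phase, and a barrier is counted from the minimum at the reactant end of the path. For bonding, bond orders are Wiberg bond orders in the IAO basis.

As to the overall course, the path has a single stage.

Now walk along it from the reactant end, watching the gap between the terminal nitrogen and the oxygen. On the way to the top, 26% into the stretch of the path in which the bonds change, the electronic energy at B3LYP-D3(BJ)/def2-SVP in the gas phase stands at 11.7 kcal/mol above the minimum at the reactant end of the path; N3-O2 is 2.28 Å long (bond order 0.28).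

The next thing to locate is the top itself. In the calculation, the transition state lies at 56% of the stretch of the path in which the bonds change. For the new bond taken alone, N3-O2 is half changed at 57% of that stretch. By that yardstick, judged by how far the bond changes have come, the transition state is central.

Beyond the top, look again at the same pair of atoms and at the energy. On the product side, 76% into the stretch of the path in which the bonds change, the electronic energy at B3LYP-D3(BJ)/def2-SVP in the gas phase stands at 15.1 kcal/mol above the minimum at the reactant end of the path; N3-O2 is 1.81 Å long (bond order 0.68).

What remains is the height of the climb, the number a synthetic chemist asks about when weighing a ring closure like this one. The path's own level puts the top at a 17.3 kcal/mol barrier in electronic energy above the minimum at the reactant end of the path at B3LYP-D3(BJ)/def2-SVP in the gas phase. A single-point energy on the same geometries yields a 19.5 kcal/mol barrier in electronic energy above the minimum at the reactant end of the path at ωB97M-V/def2-TZVP//B3LYP-D3(BJ)/def2-SVP in the gas phase.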